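The bonds to be made and broken stand in the reaction as drawn, `C/[C:9](N)=[N:3]\[CH2:2][OH:7]>>C[C:9](N)([N:3]=[CH2:2])[OH:7]`: C9-O7 forms and C2-O7 breaks. The steps of its class are taken from two public data sets and computed anew: those in which the same pattern of bonds between the same elements forms, breaks and changes in order.

The reactant, `C/[C:9](N)=[N:3]\[CH2:2][OH:7]`, is an amidine with a hydroxymethyl group on one of its nitrogens. The amidine carbon, C9, carries a methyl group and an amino group and is double-bonded to N3. N3 has one further neighbour, the methylene carbon C2, and it carries no hydrogen. C2 bears two hydrogens and the hydroxyl oxygen O7. Reading along the chain, the atoms run C9, N3, C2, O7, so the oxygen starts on the carbon at the other side of N3 from C9. Neither structure has a formal charge, and the two have the same atoms in them: this is an isomerisation.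

The oxygen has to pass from C2 to C9, and O7 bears its hydrogen on both sides of the arrow. C9-N3 drops to a single bond, and C2-N3 rises to a double bond. The methyl group, the amino group and the two hydrogens on C2 stand on the same atoms in both structures, and none of their bonds is among those that change. At the saddle point the reacting atoms C9, N3, C2 and O7 form a ring of four atoms.

The product is `[CH2:2]=[N:3][C:9](C)(N)[OH:7]`. New in it are the hydroxyl group on C9, which now has four single bonds, and a methylene end, C2, double-bonded to N3.

The geometries come from B3LYP-D3(BJ)/def2-SVP; the barriers, electronic energies in the gas phase, count from the minimum at the reactant end of the path. This step's barrier reads 64.5 kcal/mol at M06-2X/def2-TZVP and 59.8 kcal/mol at ωB97M-V/def2-TZVP, a move by -4.7 kcal/mol. Over 72 steps of the class, computed alike, that change has a median of -3.7 kcal/mol; its middle eight tenths run from -4.5 kcal/mol to -2.5 kcal/mol: this step lies under the lower end of that span. What to allow for on a next step of this class computed alike: 1.2 kcal/mol around the barrier at M06-2X/def2-TZVP with the class's median added, as in eight of ten or more of these steps. This step's own sum, 60.8 kcal/mol, misses its barrier at ωB97M-V/def2-TZVP by 1.0 kcal/mol: within the allowance; that allowance is the span's longer side: a step can lie beyond the nearer end of the span and within the allowance; taken as it is, the barrier at M06-2X/def2-TZVP misses that at ωB97M-V/def2-TZVP by 4.7 kcal/mol; this step is itself among the 72 steps counted.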